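Which bonds have to be made and broken in `C/[N:6]=[CH:5]/[C:7](Oc1ccccc1)=[C:2](/C)[CH3:1]>>C[NH:6]/[CH:5]=[C:7](/Oc1ccccc1)[C:2](C)=[CH2:1]`? H1-N6 has to form and H1-C1 has to break, and those two labels name the hydrogen's old partner and its new one. As drawn, from left to right, this step is a [1,5] sigmatropic shift of hydrogen from a methyl group, cis to the imine carbon and facing the lone pair of nitrogen, to the nitrogen of a 1-azadiene, giving a dienamine.

What are you looking at on the left? The reactant `C/N=C/C(Oc1ccccc1)=C(C)C` is an imine, with C5 as its imine carbon and N6 as its nitrogen, and C5 is attached to an alkene carbon, C7. What do you find on the right? The product `C=C(C)/C(=C\NC)Oc1ccccc1` is the dienamine, built from the same atoms as the reactant.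

Start at the carbon that gives up the hydrogen. What becomes of C1? It is a methyl carbon with three hydrogens on the left, H1 among them, and a methylene end with two on the right. Now take the nitrogen. N6 bears no hydrogen on the left and bears the former H1 on the right.

What happens along the chain between those two atoms? C5-N6 drops to a single bond. C7-C5 rises to a double bond. C2-C7 drops to a single bond. C1-C2 rises to a double bond.

And what else sits at the reacting atoms? N6 carries a methyl group, C7 carries a phenoxy group through its oxygen, and C2 carries a second methyl group beside C1.

The class is one in which one molecule becomes another; each reaction energy is the difference between the reactant and the product, each at its lowest located minimum: what the product side has, less what the reactant side has; geometries, harmonic frequencies and energies are all computed at B3LYP-D3(BJ)/def2-SVP in the gas phase; free energies are for ideal gases at 298.15 K, each species at 1 atm. This step has an electronic reaction energy of 4.7 kcal/mol; in free energy it stands at 6.4 kcal/mol: a correction of +1.7 kcal/mol. By itself the entropy term is +1.0 kcal/mol: no molecule is gained or lost, so little free motion is traded for vibration or back; zero-point energy and thermal enthalpy make up the other +0.7 kcal/mol of the correction. Over 14,077 computed steps of every class in which one molecule becomes another (up to 26 non-hydrogen atoms), the middle one of the corrections is 0.0 kcal/mol; four in five stay between -1.7 kcal/mol and +2.8 kcal/mol; so a step of no known class is estimated by its electronic reaction energy unchanged, with 2.8 kcal/mol as the margin. In this one class 71 steps are counted: median correction +1.2 kcal/mol, four fifths of them between +0.7 kcal/mol and +2.0 kcal/mol; this step's own correction lies inside that range. To estimate the reaction energy in free energy of a further step of this class, add 1.2 kcal/mol to its electronic reaction energy and allow 0.8 kcal/mol (how far that range reaches from its median); both margins are on the correction between the two kinds of energy, neither on the level's own error. This step by the coarser rule: 4.7 kcal/mol unchanged, against 6.4 kcal/mol from the calculation, a gap of 1.7 kcal/mol, inside that rule's margin of 2.8 kcal/mol. With the class known, 4.7 kcal/mol plus 1.2 kcal/mol comes to 5.9 kcal/mol, which leaves 0.5 kcal/mol to the computed 6.4 kcal/mol, inside the class's margin of 0.8 kcal/mol; of the two the class's rule lands nearer.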